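The reaction as drawn is `N#CC[N:2]=[N+:5]=[N-:4].C/[CH:7]=[CH:1]\CO>>C[C@H:7]1[N:2](CC#N)[N:5]=[N:4][C@H:1]1CO`. On the azide, N2 carries a cyanomethyl group, N5 is the middle nitrogen with a formal positive charge, and N4 is the terminal nitrogen with a formal negative charge. On the alkene, C7 carries a methyl group and C1 a hydroxymethyl group, and these two groups stand cis across the C7-C1 double bond.

Which atoms meet? The azide presents its two ends, N2 and N4, and the alkene presents C7 and C1. The product as drawn pairs them: N2 is bonded to C7, and N4 is bonded to C1. The nitrogen with the cyanomethyl group thus stands next to the carbon with the methyl group, and the unsubstituted terminal nitrogen stands next to the carbon with the hydroxymethyl group.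

Which bonds change? N2-C7 forms, and N4-C1 forms. N2-N5 drops to a single bond, and C7-C1 drops to a single bond. N5-N4 is drawn double on both sides of the arrow, and the formal charges on N5 and N4 are absent from the product.

What does the product look like? It holds a five-membered ring of C7, N2, N5, N4 and C1. The methyl, cyanomethyl and hydroxymethyl groups stay outside this ring, and the drawing shows none of their own bonds changing.

What lies between the two sides? The calculation describes a single step through one saddle point, where the reacting atoms form a ring of five atoms. How high does it stand?

No structure was relaxed in a solvent: each number there rests on single points at the gas-phase geometries and is set against the gas phase; energies are electronic, at B3LYP-D3(BJ)/def2-SVP, the barrier counted from the complex of the two partners; 0.5 kcal/mol or less counts as about the same. The calculation gives this cycloaddition a barrier of 16.1 kcal/mol in the gas phase.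

For acetonitrile, the conductor-like model raises the barrier by 1.1 kcal/mol; SMD raises it by 0.7 kcal/mol. For toluene, the conductor-like model raises the barrier by 0.7 kcal/mol; SMD leaves it unchanged to the tenth of a kcal/mol: the second counts as about the same as in the gas phase. Acetonitrile and toluene leave the barrier about where the other does, 0.4 kcal/mol apart, both in the conductor-like model.

Charges are IAO charges. The labelled atoms are N2, N5 and N4 of the azide and C7 and C1 of the alkene as drawn: N2-C7 and N4-C1 form between them, N2-N5 and C7-C1 drop to single bonds, and N5-N4 is drawn double on both sides. The labelled atoms bear 0.26 e less charge, whatever its sign, at the transition state than at the reactant end of the path. Take 100 steps computed alike whose labelled atoms bear over 0.10 e less charge, signs aside, at the transition state: acetonitrile in the conductor-like model lowers the barrier in 31 of them, leaves it about the same in 36 and raises it in 33; this step is among the 33 with the higher barrier; in SMD acetonitrile raises this step's barrier.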